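Bonds to break and bonds to build up in `O=[c:5]1[o:9][c:2](-c2cc(F)cc(F)c2)[n:4][s:7]1>>O=[C:5]=[O:9].Fc1cc(F)cc([C:2]#[N+:4][S-:7])c1`: C2-O9, S7-C5, C2-N4 and C5-O9. The step drawn here, read from left to right, is a loss of carbon dioxide from a 1,3,4-oxathiazol-2-one to a nitrile sulfide. Notes to self, starting from the left side. The reactant is a single five-membered heterocycle, and the path around it runs C5, O9, C2, N4, S7 and back to C5. C5 is the carbonyl carbon: it carries an exocyclic oxygen and sits between O9 and S7. C2 sits between O9 and N4 and bears the one substituent on the heterocycle, a phenyl group with two fluorines, each meta to the link to C2. N4 and S7 are bonded to each other and carry no substituents. The reactant has no formal charges. Now the changes. Two bonds break, and both are bonds of the heterocycle: C2-O9 breaks, and S7-C5 breaks. These two cuts separate the atoms into two fragments. No bond forms between atoms that were apart in the reactant. On one fragment, C5-O9 rises to a double bond, and C5 ends up free of the heterocycle as the centre of carbon dioxide, with a double bond to each oxygen. On the other, C2-N4 rises to a triple bond. N4 now bears a formal positive charge, and S7, with N4 as its one neighbour, bears a formal negative charge. C2 keeps the difluorophenyl group. On geometries from B3LYP-D3(BJ)/def2-SVP throughout: electronic energies in the gas phase, with barriers from the reactant at its lowest located minimum. This step's barrier reads 35.2 kcal/mol at B3LYP/def2-SVP and 35.1 kcal/mol at B3LYP-D3(BJ)/def2-SVP, a move by -0.1 kcal/mol. Over 170 steps of the class, computed alike, that change has a median of -0.2 kcal/mol; its middle eight tenths run from -0.4 kcal/mol to -0.1 kcal/mol: this step lies at the upper edge of that span. Between B3LYP/def2-SVP and B3LYP-D3(BJ)/def2-SVP the class's median move is small, -0.2 kcal/mol: on a next step of this class computed alike it is the allowance that counts: 0.2 kcal/mol around the barrier at B3LYP/def2-SVP with the median added, as in eight of ten or more of these steps. On this step itself 35.2 kcal/mol with the median added gives 35.0 kcal/mol, 0.1 kcal/mol from the 35.1 kcal/mol at B3LYP-D3(BJ)/def2-SVP: within that allowance; without the median added the miss is 0.1 kcal/mol; this step is itself among the 170 steps counted. This step's barrier is better taken from ωB97M-V/def2-TZVP, which on the same geometries gives 43.3 kcal/mol.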